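How does this imine take up two hydrogens from cis-diimide, and how high is the climb on the way?

Let us start with the drawing: `[NH:7]=[NH:6].COc1ccc(/[N:5]=[CH:3]/C)cc1>>COc1ccc([NH:5][CH2:3]C)cc1.[N:7]#[N:6]`. N5 carries the para-methoxyphenyl ring, and C3 next to it carries a methyl group and one hydrogen. N5 and C3 are joined by a double bond. On the other partner, H6 sits on N6 and H7 sits on N7, and N6 and N7 are joined by a double bond.

As drawn, from left to right, this step is a transfer of two hydrogens from cis-diimide to an imine.

So H7-C3 and H6-N5 form, while H7-N7 and N6-H6 break. In the drawn product, C3-N5 is a single bond and N7-N6 a triple bond.

What might one foresee from these structures alone? The forecaster reasoned that the lone pair on N5 and the para-methoxyphenyl ring would make N5 basic enough to accept H6 like a proton. It expected the departure of H6 from N6 to push H7 off N7 toward C3 like a hydride. The forecaster expected N6-H6 to change before H7-N7. Both transfers should still share a single transition state, and the path should then run in one stage. The forecaster argued that the polarity of the imine and the aryl group on N5 should lower the cost of the proton-like transfer. It pictured the transition state roughly midway between the complex and the product.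

Now for the path. Unless something else is named, an energy here is an electronic energy at B3LYP-D3(BJ)/def2-SVP in the gas phase, and a barrier is counted from the complex of the two partners. By bond order is meant the Wiberg bond order in the IAO basis.

Look at H7 and H6, each with its old and its new partner: 26% into the stretch of the path in which the bonds change, the electronic energy at B3LYP-D3(BJ)/def2-SVP in the gas phase stands at 2.7 kcal/mol above the complex of the two partners; H7-C3 is 1.76 Å long (bond order 0.13), H6-N5 is 1.64 Å long (0.16), H7-N7 is 1.10 Å long (0.78), N6-H6 is 1.09 Å long (0.75).

Where does the transition state lie? The transition state comes at 41% of the stretch of the path in which the bonds change. The blind forecast that the transition state would be central does not hold: judged by how far the bond changes have come at the transition state, 24% on average (under 40% early, over 60% late), the transition state is early; the per cent of the stretch says where it lies on the way, which is another measure.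

How high is that point? The climb comes out as a 10.1 kcal/mol barrier in electronic energy above the complex of the two partners at ωB97M-V/def2-TZVP//B3LYP-D3(BJ)/def2-SVP in the gas phase. The path's own figure is a 3.7 kcal/mol barrier in electronic energy above the complex of the two partners at B3LYP-D3(BJ)/def2-SVP in the gas phase. The blind forecast of 20.0 kcal/mol for the barrier in electronic energy above the complex of the two partners at B3LYP-D3(BJ)/def2-SVP in the gas phase came out 16.3 kcal/mol too high.

Do N6-H6 and H7-N7 change one after the other? The blind forecast that N6-H6 would change before H7-N7 along the path does not hold: along the path N6-H6 and H7-N7 change together. For the two new bonds, along the path H6-N5 and H7-C3 change together. H7-C3, H6-N5, H7-N7 and N6-H6 are about equally far along at the transition state. As for the shape of the path, the blind forecast that the path would run in one stage holds: the path has a single stage.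

Now return to H7-C3, H6-N5, H7-N7 and N6-H6: 98% into the stretch of the path in which the bonds change, the electronic energy at B3LYP-D3(BJ)/def2-SVP in the gas phase stands at 51.5 kcal/mol below the complex of the two partners; H7-C3 is 1.11 Å long (bond order 0.88), H6-N5 is 1.02 Å long (0.86), H7-N7 is 1.85 Å long (0.05), N6-H6 is 1.94 Å long (0.04).

The point at 98% of that stretch is not the path's end: its energy stands 13.9 kcal/mol above the minimum at the product end of the path. The calculation gives a -65.4 kcal/mol reaction energy in electronic energy between the minima at the two ends of the path at B3LYP-D3(BJ)/def2-SVP in the gas phase.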